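Start from the drawing: `C[C:8](C)=[N+:1]=[N-:2].C/[CH:9]=[CH:4]\C1OCCO1>>C[C:8]1(C)[N:1]=[N:2][C@H:9](C)[C@@H:4]1C1OCCO1`. C8 carries two methyl groups and is double-bonded to N1, and N2 is the terminal nitrogen. On the alkene, C9 carries a methyl group and C4 a dioxolane ring. Two bonds form, C8-C4 and N2-C9, and a five-membered ring closes. C4-C9 drops to a single bond, and so does C8-N1. The step drawn here, read from left to right, is a 1,3-dipolar cycloaddition of a diazo compound to an alkene.

How high should the barrier be? The forecaster reasoned that neither alkene substituent was a conjugating acceptor. It judged the orbital match with the diazo compound mediocre. That should place the barrier above that of an acceptor-bearing alkene. The forecaster expected a further cost from the meeting of C8 with the dioxolane-bearing C4, and it expected the cis arrangement to add to that.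

How much energy should the step release? The forecaster reasoned that two pi bonds would give way to two new single bonds. It expected the substituents on the ring to trim the release slightly, and it thought that relief of the high-energy diazo group would outweigh this.

What does the calculation say about the climb? Energies are given in electronic energy at ωB97M-V/def2-TZVP//B3LYP-D3(BJ)/def2-SVP in the gas phase and a barrier is counted from the separated molecules, unless something else is named. The saddle point stands at a barrier of 10.4 kcal/mol at ωB97M-V/def2-TZVP//B3LYP-D3(BJ)/def2-SVP in the gas phase, in electronic energy, above the separated molecules. The blind forecast of 20.0 kcal/mol for the barrier in electronic energy above the separated molecules at ωB97M-V/def2-TZVP//B3LYP-D3(BJ)/def2-SVP in the gas phase proved 9.6 kcal/mol too high.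

Where else can the count begin? The two partners also form a complex, and the calculation gives a barrier of 16.1 kcal/mol at ωB97M-V/def2-TZVP//B3LYP-D3(BJ)/def2-SVP in the gas phase, in electronic energy, above the complex of the two partners. The two starting points can also be compared at the level of the geometries. Counted from the complex of the two partners the barrier in electronic energy at B3LYP-D3(BJ)/def2-SVP in the gas phase is 8.4 kcal/mol higher than counted from the separated molecules. One caution: in a basis of this size each partner borrows the other's basis functions once the two are close, which lowers the complex and the transition state by a few kcal/mol against the separated molecules (basis-set superposition).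

What do other levels make of the same geometries? In the calculation, with the saddle point and the minima on both sides kept as optimised at B3LYP-D3(BJ)/def2-SVP, the barrier in electronic energy above the separated molecules in the gas phase comes to 6.2 kcal/mol at B3LYP-D3(BJ)/def2-SVP, 10.3 kcal/mol at B3LYP-D3(BJ)/def2-TZVP, 9.3 kcal/mol at PBE0-D3(BJ)/def2-TZVP, 10.5 kcal/mol at ωB97X-D/6-311+G(d,p) and 10.4 kcal/mol at ωB97M-V/def2-TZVP. Taking the geometries' own level as the reference, from B3LYP-D3(BJ)/def2-SVP to B3LYP-D3(BJ)/def2-TZVP//B3LYP-D3(BJ)/def2-SVP the barrier, counted from the separated molecules, rises by 4.1 kcal/mol; both barriers are in electronic energy in the gas phase. Likewise, from B3LYP-D3(BJ)/def2-SVP to PBE0-D3(BJ)/def2-TZVP//B3LYP-D3(BJ)/def2-SVP the barrier, counted from the separated molecules, rises by 3.1 kcal/mol; both barriers are in electronic energy in the gas phase. In the third comparison, from B3LYP-D3(BJ)/def2-SVP to ωB97X-D/6-311+G(d,p)//B3LYP-D3(BJ)/def2-SVP the barrier, counted from the separated molecules, rises by 4.3 kcal/mol; both barriers are in electronic energy in the gas phase.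

Where does the step lead? The step has a reaction energy of -40.4 kcal/mol at ωB97M-V/def2-TZVP//B3LYP-D3(BJ)/def2-SVP in the gas phase, in electronic energy, between the minima at the two ends of the path. It also carries a reaction energy of -31.3 kcal/mol at B3LYP-D3(BJ)/def2-SVP in the gas phase, in electronic energy, between the minima at the two ends of the path. The calculation adds a reaction energy of -46.1 kcal/mol at ωB97M-V/def2-TZVP//B3LYP-D3(BJ)/def2-SVP in the gas phase, in electronic energy, between the separate, relaxed molecules of the two sides. The blind forecast of -35.0 kcal/mol for the reaction energy in electronic energy between the separate, relaxed molecules of the two sides at ωB97M-V/def2-TZVP//B3LYP-D3(BJ)/def2-SVP in the gas phase proved 11.1 kcal/mol too high.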